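Let us start with what is drawn. The diene `[CH2:1]=[CH:6][C:8](=[CH2:7])Cl` carries a chlorine on C8, an inner carbon, and its two ends C1 and C7 are plain methylene carbons. The partner `[CH2:5]=[CH:4]C(=O)N(C)C` has the dimethylamide group on C4, while C5 is an unsubstituted methylene end. The new bonds C1-C5 and C7-C4 form and close a ring of six atoms. In the product `CN(C)C(=O)[C@@H:4]1[CH2:5][CH2:1][CH:6]=[C:8](Cl)[CH2:7]1` C6-C8 rises to a double bond that keeps the chlorine on C8, while C1-C6, C7-C8 and C4-C5 drop to single bonds.

How high should the climb be? The forecaster reasoned that the chlorine would help the diene only slightly. It reasoned that the nitrogen lone pair would feed into the carbonyl group and so blunt its pull on the alkene. It also expected the diene to pay something to reach the s-cis shape. For the reaction energy, the forecaster argued that trading two pi bonds for two sigma bonds should release much energy, and that the substituents should change nothing special in the product.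

Before any number we fix the convention: barriers are counted from the separated molecules; unless something else is named they are given in electronic energy, in the gas phase, at ωB97M-V/def2-TZVP//B3LYP-D3(BJ)/def2-SVP. For the exo saddle point, with the amide carbonyl group s-cis to the reacting double bond beside it, the calculation gives a 15.7 kcal/mol barrier in electronic energy above the separated molecules at ωB97M-V/def2-TZVP//B3LYP-D3(BJ)/def2-SVP in the gas phase. On the barrier, the blind forecast of 22.0 kcal/mol for the barrier in electronic energy above the separated molecules at ωB97M-V/def2-TZVP//B3LYP-D3(BJ)/def2-SVP in the gas phase came out 6.3 kcal/mol too high. On the reaction energy, the blind forecast of -41.0 kcal/mol for the reaction energy in electronic energy between the separate, relaxed molecules of the two sides at ωB97M-V/def2-TZVP//B3LYP-D3(BJ)/def2-SVP in the gas phase came out 8.0 kcal/mol too high.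

Now we walk through the kinds of energy. With the vibrations at rest included, going from electronic energy to electronic energy with zero-point energy raises the barrier, counted from the separated molecules, by 1.9 kcal/mol. Next, going from electronic energy to enthalpy raises the barrier, counted from the separated molecules, by 1.1 kcal/mol. The free energy of activation is the free energy of the saddle point minus that of the starting molecules, thermal and entropic terms included. The calculation gives a 31.1 kcal/mol barrier in free energy (harmonic, 1 atm) above the separated molecules at ωB97M-V/def2-TZVP//B3LYP-D3(BJ)/def2-SVP in the gas phase. With the other treatment of the low modes we get a 31.6 kcal/mol barrier in free energy (low modes after Grimme, 1 atm) above the separated molecules at ωB97M-V/def2-TZVP//B3LYP-D3(BJ)/def2-SVP in the gas phase. Changing the standard state, we find a 29.2 kcal/mol barrier in free energy (harmonic, 1 M) above the separated molecules at ωB97M-V/def2-TZVP//B3LYP-D3(BJ)/def2-SVP in the gas phase.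

Then the level, on one geometry: the same saddle point gives a barrier in electronic energy above the separated molecules in the gas phase of 9.4 kcal/mol at B3LYP-D3(BJ)/def2-SVP, 14.8 kcal/mol at M06-2X/def2-TZVP, 13.2 kcal/mol at ωB97M-V/def2-SVP, 16.2 kcal/mol at ωB97X-D/def2-TZVP and 15.7 kcal/mol at ωB97M-V/def2-TZVP. Last the medium: the calculation finds that going from the gas phase to a conductor-like polarizable continuum model of toluene at B3LYP-D3(BJ)/def2-SVP, in electronic energy, moves the barrier by 0.9 kcal/mol, which counts as about the same, and that going from the gas phase to a conductor-like polarizable continuum model of acetonitrile at B3LYP-D3(BJ)/def2-SVP, in electronic energy, raises the barrier by 1.7 kcal/mol.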